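What could the forecaster see, and what not? It saw the reaction as drawn, `C[CH:4]([C:7]#N)[CH:3](C)[NH2:8]>>C/[CH:4]=[CH:3]/C.N#[C:7][NH2:8]`, and it was told which bonds change, at which level and in which medium. It saw no number of the calculation.

Read the drawing atom by atom. C3 carries a methyl group and the amino nitrogen N8. C4 carries a methyl group and the cyano carbon C7, and C3 and C4 are joined to each other. On the right stand the pair `C/[CH:4]=[CH:3]/C` and `N#[C:7][NH2:8]`. N8-C7 forms, C4-C7 and C3-N8 break, and C3-C4 rises to a double bond. No hydrogen changes its partner. The reacting atoms C3, C4, C7 and N8 form a ring of four atoms at the transition state.

What would somebody make of that ring with no computer at hand? The forecaster reasoned that a four-centre exchange of this sort was electronically unfavourable. It argued that the breaking and forming bonds could not all overlap well at once in such a ring. The forecaster expected the substituents to help only modestly. It judged that the four-centre geometry would govern the height of the barrier. For the saddle point itself, the forecaster expected C4-C7 to be well stretched. It expected N8-C7 to be still long. It also expected a central transition state, midway between reactant and product.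

What has to be known first is the stretch of the bond that breaks. Take C4-C7. Its two computed distances are C4-C7 at 1.47 Å at the reactant end of the path and C4-C7 at 1.65 Å at the transition state. The forecast of 2.15 Å for C4-C7 came out 0.50 Å too long.

The new bond is the next thing to check, and it needs the other end of the path for reference. The optimised structures have N8-C7 at 1.34 Å at the product end of the path and N8-C7 at 1.49 Å at the transition state. The forecast of 1.95 Å for N8-C7 came out 0.46 Å too long.

What of C3-N8, the other bond that breaks? Here the computed structures give C3-N8 at 1.46 Å at the reactant end of the path and C3-N8 at 2.06 Å at the transition state.

How much bonding remains at those distances? Here the bond orders are of Wiberg's kind, in the IAO basis and the charges are IAO charges. The saddle point carries a bond order of 0.86 for N8-C7 at the transition state, a bond order of 0.73 for C4-C7 and a bond order of 0.45 for C3-N8. Next to them stands a bond order of 1.14 for C3-C4.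

How far does that place each bond on its way from one end of the path to the other? N8-C7 stands at 71% of its change in bond order, while C4-C7 stands at 30% of its change in bond order. For the third bond, C3-N8 stands at 57% of its change in bond order. The three forming and breaking bonds have made 52% of their change in bond order on average, and the calculation assigns a synchronicity of 0.78 at the transition state. The blind forecast that the transition state would be central holds: the transition state is central.

Does anything run in sequence? The path runs in one stage. Inside it, along the path C3-N8 changes before C4-C7, and along the path C4-C7 lags behind N8-C7.

And the charges on the atoms that trade partners? The computed values run -0.54 e on N8 at the reactant end of the path and -0.44 e on N8 at the transition state. Alongside stand -0.12 e on C4 at the reactant end of the path and -0.17 e on C4 at the transition state.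

One question remains: how high is the climb? Barriers are counted from the minimum at the reactant end of the path; unless something else is named they are given in electronic energy, in the gas phase, at B3LYP-D3(BJ)/def2-SVP. How much separates the two ends of the path? The computed figure is a 15.7 kcal/mol reaction energy in electronic energy between the minima at the two ends of the path at B3LYP-D3(BJ)/def2-SVP in the gas phase. For the climb itself, one estimate is an 81.3 kcal/mol barrier in electronic energy above the minimum at the reactant end of the path at M06-2X/def2-TZVP//B3LYP-D3(BJ)/def2-SVP in the gas phase. A second estimate is an 80.1 kcal/mol barrier in electronic energy above the minimum at the reactant end of the path at ωB97M-V/def2-TZVP//B3LYP-D3(BJ)/def2-SVP in the gas phase. The third is a 71.3 kcal/mol barrier in electronic energy above the minimum at the reactant end of the path at B3LYP-D3(BJ)/def2-SVP in the gas phase. The blind forecast of 68.0 kcal/mol for the barrier in electronic energy above the minimum at the reactant end of the path at B3LYP-D3(BJ)/def2-SVP in the gas phase came out 3.3 kcal/mol too low.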